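What can be read off `CN(O[CH:2](C)[OH:4])[CH:5]=[O:7]` before any energy is asked for? C2 carries a methyl group, the hydrogen H2, the hydroxyl group made of O4 and H4, and an oxygen that leads on to nitrogen. That nitrogen also holds a methyl group and the formyl carbon C5, which is doubly bonded to O7. In the product `CN(O[C:2](C)=[O:4])[CH2:5][OH:7]` both hydrogens have changed their places. C2-H2 breaks and C5-H2 forms. O4-H4 breaks and O7-H4 forms. C2-O4 rises to a double bond, and C5-O7 drops to a single bond. At the saddle point the reacting atoms form a ring of six atoms: C2, H2, C5, O7, H4 and O4.

The saddle point and the minima on both sides were optimised at B3LYP-D3(BJ)/def2-SVP; every other level enters as single points on those geometries. Before a number is quoted, what has to be fixed about it? The convention is this: unless something else is named, an energy here is an electronic energy at B3LYP-D3(BJ)/def2-SVP in the gas phase, and a barrier is counted from the minimum at the reactant end of the path.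

What does leaving out the dispersion correction do here? In the calculation, at B3LYP-D3(BJ)/def2-SVP, in electronic energy, the D3(BJ) dispersion term moves the barrier, counted from the minimum at the reactant end of the path, by 0.9 kcal/mol, which counts as about the same.

What happens to the barrier on going to the next level? On the same geometries, set against B3LYP-D3(BJ)/def2-SVP, M06-2X/def2-TZVP//B3LYP-D3(BJ)/def2-SVP raises the barrier, counted from the minimum at the reactant end of the path, by 3.7 kcal/mol, both in electronic energy in the gas phase.

And at the last level? Here, set against B3LYP-D3(BJ)/def2-SVP, ωB97M-V/def2-TZVP//B3LYP-D3(BJ)/def2-SVP raises the barrier, counted from the minimum at the reactant end of the path, by 1.9 kcal/mol, both in electronic energy in the gas phase.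

How high, then, is the barrier itself in each case? Keeping the structures of the saddle point and of the minima on both sides as B3LYP-D3(BJ)/def2-SVP gave them, the barrier in electronic energy above the minimum at the reactant end of the path in the gas phase is 52.7 kcal/mol at B3LYP-D3(BJ)/def2-SVP, 53.6 kcal/mol at B3LYP/def2-SVP, 56.3 kcal/mol at M06-2X/def2-TZVP and 54.5 kcal/mol at ωB97M-V/def2-TZVP.

Where does the product end stand against the reactant end? The geometry's own level yields a 2.6 kcal/mol reaction energy in electronic energy between the minima at the two ends of the path at B3LYP-D3(BJ)/def2-SVP in the gas phase. With the dispersion term removed, the computed value is a 2.4 kcal/mol reaction energy in electronic energy between the minima at the two ends of the path at B3LYP/def2-SVP//B3LYP-D3(BJ)/def2-SVP in the gas phase. The third level returns a 0.3 kcal/mol reaction energy in electronic energy between the minima at the two ends of the path at M06-2X/def2-TZVP//B3LYP-D3(BJ)/def2-SVP in the gas phase. The fourth level comes out with a -0.3 kcal/mol reaction energy in electronic energy between the minima at the two ends of the path at ωB97M-V/def2-TZVP//B3LYP-D3(BJ)/def2-SVP in the gas phase.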